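In `CC1[C:5](C)=[N:4][C:2](=O)[NH:7]1>>CC1[C:5](C)([N:4]=[C:2]=O)[NH:7]1`, C5 bears a methyl group and a double bond to N4, C2 bears a carbonyl oxygen, and N7 bears a hydrogen. In this step a carbon-nitrogen bond forms, a carbon-nitrogen bond breaks, a carbon-nitrogen single bond becomes a double bond and a carbon-nitrogen double bond becomes a single bond; the steps of its class, steps that start from one molecule, taken from a public data set and computed anew, all share this pattern of bonds between the same elements. Membership goes by the changing bonds and by which of them share an atom, not by what else the molecule bears; the largest member has 10 non-hydrogen atoms.

The reactant is a neutral five-membered ring made up of C5, N4, C2, N7 and one unlabelled carbon. That unlabelled carbon carries a second methyl group and a hydrogen, and it links N7 to C5, so the two methyl groups stand on neighbouring ring carbons. C2 stands between the two ring nitrogens, and of these only N7 carries a hydrogen. In the step, the N7-C5 bond forms and the N7-C2 bond breaks. C5-N4 drops to a single bond, and C2-N4 rises to a double bond. At the saddle point the reacting atoms N7, C2, N4 and C5 form a ring of four atoms. New in the product is a three-membered aziridine ring of N7, C5 and the unlabelled carbon. C5 now bears an isocyanate group through N4, and C2 in that group has double bonds to N4 and to oxygen.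

Counted from the minimum at the reactant end of the path: electronic energies, gas phase, geometries from B3LYP-D3(BJ)/def2-SVP throughout. 68.2 kcal/mol at B3LYP-D3(BJ)/def2-SVP, 66.2 kcal/mol at ωB97M-V/def2-TZVP: this step's barrier moves by -2.0 kcal/mol between the two. That move has a median of -1.3 kcal/mol in its class (116 steps computed alike) and runs from -3.4 kcal/mol to +0.4 kcal/mol in eight of ten: this step lies inside that span. Here the allowance outweighs the class's median move, -1.3 kcal/mol; for a next step computed alike expect the barrier at ωB97M-V/def2-TZVP within 2.1 kcal/mol of its barrier at B3LYP-D3(BJ)/def2-SVP plus the class's median: in the class itself that held for eight of ten or more of the steps. Taken as it is, this step's barrier at B3LYP-D3(BJ)/def2-SVP misses the one at ωB97M-V/def2-TZVP by 2.0 kcal/mol; the class's median added gives a sum of 66.9 kcal/mol, 0.7 kcal/mol away: within the allowance. The 116 steps counted include this step.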